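Both members share one skeleton, `C/[CH:5]=[C:8](\N)[N:4]=[CH2:7]` for the amino member and `C/[CH:5]=[C:8](\O)[N:4]=[CH2:7]` for the hydroxy member. A methylene end, C7, is doubly bonded to N4; N4 is singly bonded to C8; C8 is doubly bonded to C5, and C5 carries a methyl group and one hydrogen. The step joins the two ends of this chain: C5-C7 forms, and a four-membered ring results, `C[CH:5]1[CH2:7][N:4]=[C:8]1N` or `C[CH:5]1[CH2:7][N:4]=[C:8]1O`. As drawn, C8-C5 drops to a single bond, C8-N4 rises to a double bond, and C7-N4 drops to a single bond. The reacting atoms form a ring of four atoms at the transition state. The one change is the group on C8, an amino group in one member and a hydroxy group in the other. C8 takes no part in the new bond, but it is the direct neighbour of C5 and stands in two of the bonds whose order changes. What does this exchange do to the height of the barrier? How far has the new bond come at each saddle point? Where does each step end?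

As a convention for what comes next, energies are given in electronic energy at ωB97M-V/def2-TZVP//B3LYP-D3(BJ)/def2-SVP in the gas phase, unless something else is named, and a barrier is counted from the minimum at the reactant end of the path. The amino member has a barrier for the amino member of 31.4 kcal/mol in electronic energy above the minimum at the reactant end of the path at ωB97M-V/def2-TZVP//B3LYP-D3(BJ)/def2-SVP in the gas phase. The hydroxy member has a barrier for the hydroxy member of 32.4 kcal/mol in electronic energy above the minimum at the reactant end of the path at ωB97M-V/def2-TZVP//B3LYP-D3(BJ)/def2-SVP in the gas phase. Set side by side, the barrier in electronic energy above the minimum at the reactant end of the path at ωB97M-V/def2-TZVP//B3LYP-D3(BJ)/def2-SVP in the gas phase of the hydroxy member lies 1.1 kcal/mol above that of the amino member.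

The transition states come next, and here by bond order is meant the Wiberg bond order in the IAO basis, at B3LYP-D3(BJ)/def2-SVP. The varied group stands next to C5. The bond to ask about is C5-C7, the only one that is new. In the calculation, the share of its change in bond order that C5-C7 has made at the transition state of the amino member, 55%, and that at the transition state of the hydroxy member, 54%, are about the same. As for the place of the saddle point along the path, the transition state is central in both members. The products differ again only in the group on C8, now an atom of the ring that is doubly bonded to N4. For the end of the step, the reaction energy in electronic energy between the minima at the two ends of the path at ωB97M-V/def2-TZVP//B3LYP-D3(BJ)/def2-SVP in the gas phase for the amino member, -5.9 kcal/mol, and that for the hydroxy member, -6.7 kcal/mol, are about the same.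

The barriers can also be taken at the level of the geometries themselves. There the optimised structures yield a barrier for the amino member of 31.4 kcal/mol in electronic energy above the minimum at the reactant end of the path at B3LYP-D3(BJ)/def2-SVP in the gas phase. The other member comes to a barrier for the hydroxy member of 33.3 kcal/mol in electronic energy above the minimum at the reactant end of the path at B3LYP-D3(BJ)/def2-SVP in the gas phase.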